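`N#C[C:2]1=[CH:4]C[CH:9]=[CH:8]1.FC(F)(F)[CH:1]=[O:7]>>N#C[C:2]1=[CH:8][C@H:9]2C[C@@H:4]1[O:7][C@H:1]2C(F)(F)F`

`N#C[C:2]1=[CH:4]C[CH:9]=[CH:8]1.C[CH:1]=[O:7]>>C[C@@H:1]1[C@H:9]2C[C@H:4]([C:2](C#N)=[CH:8]2)[O:7]1`

Taken from left to right as drawn, each of the two reactions is a hetero-Diels-Alder reaction of a diene with a heterodienophile.

Between the two structures a single group differs: the trifluoromethyl member has a trifluoromethyl group on C1, and the methyl member has a methyl group there. The left-hand side of each member holds two molecules. One is a five-membered carbon ring with double bonds between C2 and C4 and between C8 and C9, a cyano group on C2 and a methylene carbon between C4 and C9. The other is an aldehyde, with C1 double-bonded to O7. The right-hand side of each member holds one bicyclic molecule: a six-membered ring contains C1, O7, C4, C2, C8 and C9, and the methylene carbon bridges C4 and C9. That molecule has two bonds that the left-hand side lacks: C9-C1 forms and C4-O7 forms. C1-O7 drops to a single bond, C2-C4 drops to a single bond and C9-C8 drops to a single bond, and C8-C2 rises to a double bond. In both members the changed group sits directly on C1, an atom whose bonds change, on the left-hand side and on the right-hand side alike.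

The same structures, optimised at B3LYP-D3(BJ)/def2-SVP, are used for both kinds of energy, and the harmonic frequencies come from that level; lower means further towards the negative; at 1.0 kcal/mol or less apart, two reaction energies are too close to call; right-hand side less left-hand side, taken between the separate, relaxed molecules of the two sides: that is either member's reaction energy; the four reaction energies are computed at B3LYP-D3(BJ)/def2-SVP for the gas phase; a molecule's zero-point-corrected energy takes in, beside the electronic energy, the energy that its harmonic vibrations keep at absolute zero.

Taken in electronic energy, the reaction energy is -18.1 kcal/mol in the trifluoromethyl member's case and -9.7 kcal/mol in the methyl member's: the trifluoromethyl member is lower in reaction energy by 8.4 kcal/mol.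

The trifluoromethyl member has a reaction energy of -12.9 kcal/mol in the zero-point-corrected energy, the methyl member one of -4.1 kcal/mol: a difference of 8.8 kcal/mol, and the trifluoromethyl member lies lower.

Subtracting the trifluoromethyl member's reaction energy from the methyl member's gives the energy of a formal exchange: the methyl member's reaction forwards, the trifluoromethyl member's backwards.

On going from electronic energy to the zero-point-corrected energy the reaction energy of the trifluoromethyl member shifts by +5.2 kcal/mol, the one of the methyl member by +5.6 kcal/mol; that takes the difference from +8.4 kcal/mol to +8.8 kcal/mol: a change of 0.4 kcal/mol.

In this class, where 1,373 pairs of 1,245 reactions are counted, by size, reaction energies shift by 5.4 kcal/mol in the median and differences change by 0.2 kcal/mol; eight in ten differences change by no more than 0.4 kcal/mol; 977 pairs can be ranked in electronic energy, and in the zero-point-corrected energy the ranking is unchanged in 948, reversed in none and lost, as too close, in 29; the pairs counted for the class include this pair.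

Given a further pair from this class, the difference in electronic energy serves as the estimate in the zero-point-corrected energy, to within 0.4 kcal/mol eight times out of ten; the lower member stays the lower in 948 of 977 pairs that can be ranked; single reaction energies are shifted at least twice as much, 5.4 kcal/mol against 0.2 kcal/mol in the median; the accuracy of the harmonic treatment is not what these counts test.

This pair: a change of 0.4 kcal/mol in the difference, within the 0.4 kcal/mol that covers eight pairs in ten; the trifluoromethyl member stays the lower member, in electronic energy and in the zero-point-corrected energy.

How often such an estimate holds was counted on some computed cases of the class; for further cases it may hold less often.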